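Student: Which bonds change in this step, `N#Cc1cccc([C:3]2=[CH:9][CH2:1][S:7](=O)(=O)[CH2:5][CH:10]=[CH:2]2)c1>>N#Cc1cccc(/[C:3]([CH:9]=[CH2:1])=[CH:2]/[CH:10]=[CH2:5])c1.O=[S:7]=O`?

Tutor: C1-S7 and C5-S7 are the bonds that have to be broken, and both of them end at the sulfur atom S7. The step drawn here, read from left to right, is a cheletropic loss of sulfur dioxide from a 2,7-dihydrothiepine 1,1-dioxide to a hexa-1,3,5-triene whose middle double bond is cis along the chain. Let us read the reactant, `N#Cc1cccc([C:3]2=[CH:9][CH2:1][S:7](=O)(=O)[CH2:5][CH:10]=[CH:2]2)c1`, atom by atom. Its ring has seven atoms, six carbons and S7, and running round from S7 they are C1, C9, C3, C2, C10 and C5. S7 carries two oxygens, each drawn with a double bond. C1 and C5, the two carbons bonded to S7, are methylene groups with two hydrogens each. Their ring neighbours C9 and C10 bear one hydrogen each, and C2 bears one hydrogen as well. C3 is the ring carbon with no hydrogen: it bears a benzene ring, and that benzene ring has a cyano group meta to the bond to C3. In the ring, C3-C9 and C2-C10 are drawn double, and the other carbon-carbon bonds are drawn single. Breaking the two bonds to S7 opens the ring. C1-C9, C3-C2 and C10-C5 each rise to a double bond, and C9-C3 and C2-C10 each drop to a single bond. The new chain, `[CH2:5]=[CH:10]/[CH:2]=[C:3](\[CH:9]=[CH2:1])c1cccc(C#N)c1`, is a triene with methylene ends at C1 and C5, and the benzene ring stands on C3 as its branch. The other product, `O=[S:7]=O`, is S7 with its two oxygens, bonded to no carbon.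

In this class one molecule passes through the saddle point; level, geometries and harmonic frequencies: B3LYP-D3(BJ)/def2-SVP; an ideal gas, 298.15 K, 1 atm; barriers count from the reactant at its lowest located minimum. A free energy of activation holds more than the electronic barrier: the changes in zero-point energy and thermal enthalpy, and the entropy change times minus the temperature. The electronic barrier of this step, 20.2 kcal/mol, becomes 16.3 kcal/mol in free energy: the correction amounts to -3.9 kcal/mol. Taken alone the entropy term amounts to -1.8 kcal/mol; with one molecule, translation is kept and rotation nearly so, and what changes is vibration. -4.0 kcal/mol is the median correction over 109 of the class's steps, and -4.7 kcal/mol to -3.1 kcal/mol holds four in five of them; the step told here lies inside that range. For a further step of the class: its electronic barrier less 4.0 kcal/mol, margin 0.9 kcal/mol: enough in at least four of five counted steps. Applied here the rule yields 16.2 kcal/mol, the calculation 16.3 kcal/mol; that leaves 0.1 kcal/mol, which is inside the margin. This step's electronic barrier is better taken from ωB97M-V/def2-TZVP, which on the same geometries gives 37.3 kcal/mol.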